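Start with the groups that sit on the reacting atoms in this reaction: `CO[C:6]1=[CH:9][CH:8]=[CH:7]CC1.N#C[C:4]#[C:1]C#N>>CO[C@:6]12CC[C@H:7]([CH:8]=[CH:9]1)[C:1](C#N)=[C:4]2C#N`. As drawn, from left to right, this step is a Diels-Alder reaction with an alkyne as the dienophile. What do you see on the ring? C6 carries the methoxy group, and the double bonds C6-C9 and C8-C7 lie in a six-membered ring, joined through C9-C8. C7, at the other end of the diene, carries one hydrogen, and two methylene groups link it back to C6. And the alkyne? Its carbons C4 and C1 each carry one cyano group. Which bonds change? C6-C4 forms and C7-C1 forms, two new bonds between the two molecules. C6-C9 drops to a single bond, C8-C7 drops to a single bond, and C9-C8 rises to a double bond. C4-C1, triple in the alkyne, is drawn double in the product. What is new in the product? It is bicyclic: C6 now bears the methoxy group and C4, C7 bears a hydrogen and C1, and C4 and C1 each bear a cyano group. On geometries from B3LYP-D3(BJ)/def2-SVP throughout: electronic energies in the gas phase, with barriers from the separated molecules. At B3LYP-D3(BJ)/def2-SVP this step's barrier is 4.6 kcal/mol, at ωB97M-V/def2-TZVP 10.6 kcal/mol: a move by +6.0 kcal/mol. Computed alike, 377 steps of its class show a median move of +6.2 kcal/mol; eight of ten are found in the span from +4.8 kcal/mol to +8.3 kcal/mol: this step lies inside that span. Take the barrier at B3LYP-D3(BJ)/def2-SVP of a next step computed alike and add the median of its class; the barrier at ωB97M-V/def2-TZVP should lie within 2.1 kcal/mol of that: in the class itself that held for eight of ten or more of the steps. If nothing is added, this step's barrier at B3LYP-D3(BJ)/def2-SVP is 6.0 kcal/mol off the one at ωB97M-V/def2-TZVP; counting the median in, the sum is 10.8 kcal/mol, the distance 0.2 kcal/mol: within the allowance. This step is itself among the 377 steps counted.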